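In `[CH-:1]=[NH2+:7]`, C1 carries one hydrogen and a formal negative charge, and a double bond joins it to N7, which carries two hydrogens and a formal positive charge. The partner, `NOC[CH3:4]`, is a chain of an amino group, an oxygen and an ethyl group. C4 is the end methyl carbon of that ethyl group, H4 is one of its three hydrogens, and the carbon next to C4 is a methylene carrying the oxygen. The step as drawn is `[CH-:1]=[NH2+:7].NOC[CH3:4]>>NOC[CH2:4][CH2:1][NH2:7]`. The steps of its class are taken from two public data sets and computed anew: those in which the same pattern of bonds between the same elements forms, breaks and changes in order. In this step the pattern covers four bonds among four named atoms. H4 passes from C4 to C1: C4-H4 breaks and C1-H4 forms. In the same step C1-C4 forms, which places C1 between C4 and H4. C1-N7 drops to a single bond. C1 is the atom that takes both new bonds, while N7 takes none and keeps its two hydrogens. C4 keeps two of its hydrogens. The oxygen, the amino group on it and the methylene next to C4 stand outside the bonds that change. At the saddle point, C1, H4 and C4 form a three-membered ring, and C1-N7 lies outside that ring. The product `[NH2:7][CH2:1][CH2:4]CON` has a chain of three carbons on the oxygen: the new C1-C4 bond makes C1 the end of that chain, C1 is now a methylene carrying the amino group of N7, and the formal charges are gone. Gas phase, electronic energies, barriers from the separated molecules; the geometries come from B3LYP-D3(BJ)/def2-SVP. 25.2 kcal/mol at M06-2X/def2-TZVP, 26.7 kcal/mol at ωB97M-V/def2-TZVP: this step's barrier moves by +1.5 kcal/mol between the two. Its class, 48 steps computed alike, has a median of +1.0 kcal/mol for that change, with eight of ten from +0.1 kcal/mol to +1.9 kcal/mol: this step lies inside that span. For a next step of this class computed alike: add the class's median to the barrier at M06-2X/def2-TZVP and allow for 0.9 kcal/mol: in eight of ten or more of these steps the sum lay that near the barrier at ωB97M-V/def2-TZVP. For this step the sum is 26.2 kcal/mol and the barrier at ωB97M-V/def2-TZVP 26.7 kcal/mol: 0.5 kcal/mol apart, within the allowance; with nothing added the two barriers lie 1.5 kcal/mol apart; this step is itself among the 48 steps counted.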